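What sits on the reacting atoms? Read it off the reaction as drawn: `CC(C)Cc1ccc[n:3][c:8]1[N:1]=[N+:9]=[N-:7]>>CC(C)Cc1ccc[n:3]2[c:8]1[n:1][n:9][n:7]2`. On the left you have a six-membered pyridine ring with two neighbouring substituents. One is an azide group, a chain of three nitrogens. The other is an isobutyl group, a branched chain of four carbons joined to the ring through its methylene carbon. Now put the labels on. C8 is the ring carbon that carries the azide through N1, and it stands between the ring nitrogen N3 and the ring carbon bearing the isobutyl group. N3 itself bears no substituent, and its other neighbour is a ring carbon with a hydrogen. Along the chain you go from N1 to N9, the central nitrogen with a formal plus charge, and on to N7, the terminal nitrogen with a formal minus charge. The step drawn here, read from left to right, is an azide-tetrazole ring closure.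

What happens between the two structures? Follow the terminal nitrogen. N3-N7 forms, and that is the one new bond of the step. Can you find a bond that breaks? There is none: every bond of the reactant is still there in the product, and no atom enters or leaves. What do you get on the right? A five-membered ring fused to the six-membered ring. Going round the new ring, you meet N3, C8, N1, N9 and N7, and the pyridine ring shares N3 and C8 with it. The formal charges of the azide group are gone from the drawn product. What about the substituent? The isobutyl group stays on the ring carbon next to C8, and the three ring carbons with hydrogens keep them. Which other bonds belong to the step? Two of them, C8-N1 and N9-N7. In the reactant C8-N1 is drawn single and N9-N7 double, and in the product both lie inside the new ring.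

A bond's progress is the share made of its change in Wiberg bond order from end to end of the path; the energies, electronic, in the gas phase, at B3LYP-D3(BJ)/def2-SVP, count from the minimum at the reactant end of the path. The step has a barrier of 19.6 kcal/mol and a reaction energy of -0.2 kcal/mol. The saddle point has N3-N7 at 2.00 Å (bond order 0.43). At the saddle point the forming bond has come 35% of its way; its class, 382 steps computed alike, has a median of 36%, with eight of ten from 23% to 39%: this step lies inside that span. Halved at the median of their reaction energies, +0.9 kcal/mol, these steps show a median of 25% at the saddle points of the half with the lower reaction energies and of 38% in the other half: in this class the bonds have come less far at the saddle points of the steps with the lower reaction energies; this step is of the half with the lower reaction energies. Beside two other classes computed alike, from the most downhill on, each with its median reaction energy and the median of how far the bonds have come at its saddle points: 158 steps of the kind a 1,3-dipolar cycloaddition of an azimine to an alkyne: -51.5 kcal/mol, 30%; 142 steps of the kind a loss of carbon dioxide from a beta-lactone ([2+2] cycloreversion to an alkene): -14.7 kcal/mol, 59%; this step's own class, 382 steps: +0.9 kcal/mol, 36%. Eight of ten or more of the steps of this step's class keep within 13 points of its median; allow for as much on a next step of the class; less far the lower that next step's reaction energy. At the more reliable ωB97M-V/def2-TZVP the median reaction energy for this step's class would be about -5 kcal/mol in place of +0.9 kcal/mol, so over half of the steps counted for it are downhill, not uphill.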